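`C[c:7]1[n:10][n:2][cH:9][n:4][n:6]1.CS[C:11]#[CH:5]>>CS[C:11]1=[CH:5][C@:7]2(C)[N:10]=[N:2][C@H:9]1[N:4]=[N:6]2`

`C[c:7]1[n:10][n:2][cH:9][n:4][n:6]1.[CH:5]#[CH:11]>>C[C@@:7]12[N:10]=[N:2][C@@H:9]([N:4]=[N:6]1)[CH:11]=[CH:5]2`

Taken from left to right as drawn, each of the two reactions is a Diels-Alder reaction of an azine with an alkyne.

One group is changed: the methylthio member carries a methylthio group on C11, joined through sulfur, and the hydrogen member carries a hydrogen there. Left-hand side, for both members: two molecules, namely the six-membered ring C7, N10, N2, C9, N4, N6 with a methyl group on C7, and the alkyne whose triple bond joins C5 and C11. Right-hand side: one molecule, in which C7 and C9 are linked by three two-atom bridges, N10-N2, N6-N4 and C5-C11. Two bonds form, C7-C5 and C9-C11, and no bond is drawn as gone altogether. In the old ring, C7-N6, C7-N10, N4-C9 and N2-C9 each drop to a single bond, while N6-N4 and N10-N2 each rise to a double bond. C5-C11 drops from a triple to a double bond. Note for later: the changed group sits directly on C11 on both sides, so it is on an atom whose bonds change. C11 is one end of the new C9-C11 bond, and its neighbour C5 is one end of the new C7-C5 bond.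

Lower means more negative or less positive, and a lower member is named only where the two differ by more than 1.0 kcal/mol; neither kind of energy has structures of its own: structures and harmonic frequencies are those of B3LYP-D3(BJ)/def2-SVP; a reaction energy is, for both members, the difference between the separate, relaxed molecules of the two sides, left-hand side subtracted from right-hand side; neither the level nor the medium changes: each number is a reaction energy at B3LYP-D3(BJ)/def2-SVP in the gas phase; in the free energies the temperature is 298.15 K and each molecule is an ideal gas at 1 atm; a product that is one molecule has less free motion than the two reactants had, and only the free energy counts that loss of entropy.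

The methylthio member has a reaction energy of -41.8 kcal/mol in electronic energy, the hydrogen member one of -41.8 kcal/mol, one and the same value to the tenth: no lower member is named.

In free energy the reaction energy of the methylthio member is -23.1 kcal/mol and that of the hydrogen member -24.9 kcal/mol; the two differ by 1.8 kcal/mol, with the hydrogen member the lower.

On paper, the hydrogen member's reaction forwards and the methylthio member's backwards add up to an exchange, whose energy is the hydrogen member's reaction energy less the methylthio member's.

The methylthio member's reaction energy shifts by +18.7 kcal/mol between electronic energy and free energy; the hydrogen member's shifts by +16.9 kcal/mol: the difference goes from 0.0 kcal/mol to -1.8 kcal/mol, a change of 1.8 kcal/mol.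

For this class the count runs over 100 pairs, which draw on 84 reactions: this change of the kind of energy shifts a reaction energy by 16.9 kcal/mol and the difference within a pair by 1.0 kcal/mol, median sizes; in eight pairs out of ten the difference changes by at most 1.6 kcal/mol; of 82 pairs with a lower member in electronic energy, that member is still the lower in free energy in 77, the other one in none, and the call is too close in 5; this pair was itself counted for the class.

Looking ahead to the next pair of this class, the difference in free energy can be put equal to the one in electronic energy, a rule that is off by 1.6 kcal/mol or less eight times out of ten; the lower member stays the lower in 77 of 82 pairs that can be ranked; one reaction energy alone shifts by 16.9 kcal/mol in the median, at least double the 1.0 kcal/mol of a difference; what is measured is the change of the kind of energy, not the error of the harmonic treatment.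

Held against that rule, this pair's difference changes by 1.8 kcal/mol, outside the rule's 1.6 kcal/mol; in electronic energy no lower member can be named, while in free energy the hydrogen member lies lower.

How often such an estimate holds was counted on some computed cases of the class; for further cases it may hold less often.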